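`Cl[C:9]1=[CH:6][CH:5]=[CH:7]CC1.N#C[C:2]#[CH:3]`

One thing differs between the two reactions: the group on C9. In one member it is chloro, in the other cyano. Everything else stays the same, and the partner in both is `C#CC#N`. I write out the chloro member: `Cl[C:9]1=[CH:6][CH:5]=[CH:7]CC1.N#C[C:2]#[CH:3]>>N#C[C:2]1=[CH:3][C@:9]2(Cl)CC[C@H:7]1[CH:5]=[CH:6]2`. Then the cyano member: `N#C[C:9]1=[CH:6][CH:5]=[CH:7]CC1.N#C[C:2]#[CH:3]>>N#C[C@@:9]12CC[C@@H:7]([CH:5]=[CH:6]1)[C:2](C#N)=[CH:3]2`.

I read the drawings. C9 and C7 are the two ends of the diene, and C3 and C2 are the two carbons of the carbon-carbon triple bond. Two bonds form, C9-C3 and C7-C2, and the reacting atoms make a ring of six atoms. C6-C5 rises to a double bond. C9-C6 and C5-C7 drop to single bonds, and C3-C2 drops from a triple bond to a double bond. The cyano group on C2 is there in both members. Where does the varied group sit? Directly on C9, an atom that gains a bond.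

Two questions now. What does the swap do to the barrier? And what does it do to each new bond at the transition state? I take the barrier. I fix the convention for energies: here the level is ωB97M-V/def2-TZVP//B3LYP-D3(BJ)/def2-SVP in the gas phase, energies are told in electronic energy and a barrier is measured from the separated molecules, save where something else is named. In the calculation, going from the cyano member to the chloro member lowers the barrier in electronic energy above the separated molecules at ωB97M-V/def2-TZVP//B3LYP-D3(BJ)/def2-SVP in the gas phase by 1.5 kcal/mol, from 20.3 kcal/mol to 18.8 kcal/mol.

The barrier question has its answer. Now the transition states. The group stands on C9. The bond to ask about next is C9-C3. How long is it in each member? C9-C3 at the transition state of the cyano member, 2.19 Å, is longer than that bond at the transition state of the chloro member, 2.14 Å. Then C7-C2, at the other end of the diene. How long is that one? C7-C2 at the transition state of the cyano member, 2.35 Å, is shorter than that bond at the transition state of the chloro member, 2.42 Å.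

Now I stay inside each member and set the two new bonds side by side. C9-C3 at the transition state of the chloro member, 2.14 Å, is shorter than C7-C2, 2.42 Å. C9-C3 at the transition state of the cyano member, 2.19 Å, is shorter than C7-C2, 2.35 Å.

Lengths are one measure, and I turn to bond orders for another. The bond orders are of Wiberg's kind, in the IAO basis, at B3LYP-D3(BJ)/def2-SVP. How far has each new bond come through its own change, member against member? The two members are about the same in the share of its change in bond order that C9-C3 has made and the share of its change in bond order that C7-C2 has made, all at the transition state. And where does the saddle point stand on the path? The transition state is early in both members.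

Where does each step end, with `N#CC1=C[C@@]2(Cl)C=C[C@@H]1CC2` and `N#CC1=C[C@@]2(C#N)C=C[C@@H]1CC2` in hand? The reaction energy in electronic energy between the separate, relaxed molecules of the two sides at ωB97M-V/def2-TZVP//B3LYP-D3(BJ)/def2-SVP in the gas phase for the cyano member, -51.2 kcal/mol, is higher than that for the chloro member, -54.4 kcal/mol.

I go back to the barriers, now from the geometry's own calculation. The barrier in electronic energy above the separated molecules at B3LYP-D3(BJ)/def2-SVP in the gas phase for the cyano member, 15.3 kcal/mol, is higher than that for the chloro member, 12.8 kcal/mol.

Does the C7-C2 distance at the transition state go along with the barrier here?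

In this pair the lower barrier in electronic energy above the separated molecules at ωB97M-V/def2-TZVP//B3LYP-D3(BJ)/def2-SVP in the gas phase goes with the longer C7-C2 distance at the transition state.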